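`C[n:4]1[n:7][n:3][c:1](-c2ccc(-c3ccccc3F)cc2)[n:2]1`

How high is the barrier for this tetrazole to lose its nitrogen, and how much does that number depend on the level of theory?

Let us begin with the ring as drawn. A methyl group sits on N4, and C1 carries a phenyl ring that bears a second phenyl ring with a fluorine on it. N2 stands between these two substituted atoms, while N3 and N7 carry no group at all. The step reads `C[n:4]1[n:7][n:3][c:1](-c2ccc(-c3ccccc3F)cc2)[n:2]1>>C[N-:4][N+:2]#[C:1]c1ccc(-c2ccccc2F)cc1.[N:7]#[N:3]`. As drawn, from left to right, this step is a loss of dinitrogen from a 2,5-disubstituted tetrazole to a nitrile imine.

Now read the two sides against each other. C1-N3 breaks and N4-N7 breaks, and N3 and N7 leave as one small molecule, drawn with a triple bond between them. In the other product N2 is still bonded to both C1 and N4, and the chain is open. C1-N2 is drawn there as a triple bond, N2 bears a positive formal charge and N4 a negative one.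

The saddle point and the minima on both sides were optimised at B3LYP-D3(BJ)/def2-SVP; each other level named below is a single point on those geometries. Barriers are counted from the reactant at its lowest located minimum; unless something else is named they are given in electronic energy, in the gas phase, at B3LYP-D3(BJ)/def2-SVP. Two questions are open. What does a change of level do to the barrier, and how high is the barrier at each level?

Begin with a change of functional at the same basis set: set against B3LYP-D3(BJ)/def2-SVP, ωB97X-D/def2-SVP//B3LYP-D3(BJ)/def2-SVP raises the barrier, counted from the reactant at its lowest located minimum, by 11.6 kcal/mol, both in electronic energy in the gas phase. Then the basis set changes as well: set against B3LYP-D3(BJ)/def2-SVP, ωB97X-D/6-311+G(d,p)//B3LYP-D3(BJ)/def2-SVP raises the barrier, counted from the reactant at its lowest located minimum, by 7.6 kcal/mol, both in electronic energy in the gas phase.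

And the barriers themselves, in the same order? The level of the geometries gives the step a barrier of 44.0 kcal/mol in electronic energy above the reactant at its lowest located minimum at B3LYP-D3(BJ)/def2-SVP in the gas phase. Next, the calculation assigns it a barrier of 55.6 kcal/mol in electronic energy above the reactant at its lowest located minimum at ωB97X-D/def2-SVP//B3LYP-D3(BJ)/def2-SVP in the gas phase. The third level gives it a barrier of 51.6 kcal/mol in electronic energy above the reactant at its lowest located minimum at ωB97X-D/6-311+G(d,p)//B3LYP-D3(BJ)/def2-SVP in the gas phase.

Now the two sides of the reaction, in the same order of levels. The level of the geometries shows a 28.1 kcal/mol reaction energy in electronic energy between the separate, relaxed molecules of the two sides at B3LYP-D3(BJ)/def2-SVP in the gas phase. The second level in the sequence shows a 35.7 kcal/mol reaction energy in electronic energy between the separate, relaxed molecules of the two sides at ωB97X-D/def2-SVP//B3LYP-D3(BJ)/def2-SVP in the gas phase. The third level yields a 29.4 kcal/mol reaction energy in electronic energy between the separate, relaxed molecules of the two sides at ωB97X-D/6-311+G(d,p)//B3LYP-D3(BJ)/def2-SVP in the gas phase.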